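What sits on the reacting atoms of `C/[N:9]=[N+:1](\C)[N-:6]C.O=[N+]([O-])[CH:5]=[CH2:7]>>C[N:9]1[N:1](C)[N:6](C)[C@@H:5]([N+](=O)[O-])[CH2:7]1`? N9, N1 and N6 each carry a methyl group; N1 bears the formal positive charge and N6 the formal negative one. The nitro group stands on C5, and C7 is a methylene end. The step drawn here, read from left to right, is a 1,3-dipolar cycloaddition of an azimine to an alkene. Two bonds form, N9-C7 and N6-C5, and they close a ring of five atoms.

What should such a pair cost? The forecaster reasoned that a dipole rich in nitrogen would have a small energy gap to an alkene poor in electrons. The barrier should be low on that account. And what should the step release? The forecaster argued that two strong carbon-nitrogen sigma bonds would replace a carbon-carbon pi bond and the delocalised pi system of the dipole. It reasoned that the step should be clearly downhill. The adjacent, weak nitrogen-nitrogen single bonds of the product and the lost delocalisation should partly offset that gain.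

What must be fixed before a height means anything? Here the level is ωB97M-V/def2-TZVP//B3LYP-D3(BJ)/def2-SVP in the gas phase, energies are told in electronic energy and a barrier is measured from the separated molecules, save where something else is named. On that convention the calculation finds a barrier of 8.7 kcal/mol at ωB97M-V/def2-TZVP//B3LYP-D3(BJ)/def2-SVP in the gas phase, in electronic energy, above the separated molecules. The blind forecast of 9.5 kcal/mol for the barrier in electronic energy above the separated molecules at ωB97M-V/def2-TZVP//B3LYP-D3(BJ)/def2-SVP in the gas phase came out 0.8 kcal/mol too high, which counts as a hit.

But what does bare electronic energy leave out? With zero-point energy included, the step shows a barrier of 10.3 kcal/mol at ωB97M-V/def2-TZVP//B3LYP-D3(BJ)/def2-SVP in the gas phase, in electronic energy with zero-point energy, above the separated molecules. Enthalpy brings a barrier of 9.7 kcal/mol at ωB97M-V/def2-TZVP//B3LYP-D3(BJ)/def2-SVP in the gas phase, in enthalpy, above the separated molecules. Free energy then brings a barrier of 23.4 kcal/mol at ωB97M-V/def2-TZVP//B3LYP-D3(BJ)/def2-SVP in the gas phase, in free energy (harmonic, 1 atm), above the separated molecules.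

Can the soft vibrations be trusted in that count? The treatment of low modes after Grimme gives each vibration an entropy between that of a harmonic oscillator and that of a free rotor, closer to the rotor the softer the vibration, while zero-point energy and enthalpy stay harmonic. This treatment brings a barrier of 23.9 kcal/mol at ωB97M-V/def2-TZVP//B3LYP-D3(BJ)/def2-SVP in the gas phase, in free energy (low modes after Grimme, 1 atm), above the separated molecules. How much hangs on the standard state? The harmonic count comes to a barrier of 21.5 kcal/mol at ωB97M-V/def2-TZVP//B3LYP-D3(BJ)/def2-SVP in the gas phase, in free energy (harmonic, 1 M), above the separated molecules, and the low-mode count to a barrier of 22.0 kcal/mol at ωB97M-V/def2-TZVP//B3LYP-D3(BJ)/def2-SVP in the gas phase, in free energy (low modes after Grimme, 1 M), above the separated molecules.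

Is the separated pair the right zero at all? The two partners also have a complex to count from. From there the step shows a barrier of 4.4 kcal/mol at ωB97M-V/def2-TZVP//B3LYP-D3(BJ)/def2-SVP in the gas phase, in electronic energy, above the complex of the two partners. The free-energy count from that complex stands at a barrier of 7.0 kcal/mol at ωB97M-V/def2-TZVP//B3LYP-D3(BJ)/def2-SVP in the gas phase, in free energy (harmonic, 1 atm), above the complex of the two partners. How far apart do the two zeros lie? The barrier in electronic energy at B3LYP-D3(BJ)/def2-SVP in the gas phase counted from the complex of the two partners and that counted from the separated molecules lie 0.2 kcal/mol apart, which counts as about the same. Keep basis-set superposition in mind: with a double-zeta basis, partners that sit close use each other's basis functions, so the complex and the saddle point both come out a few kcal/mol too low relative to the separated molecules.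

Where does the step lead? The step delivers a reaction energy of -39.2 kcal/mol at ωB97M-V/def2-TZVP//B3LYP-D3(BJ)/def2-SVP in the gas phase, in electronic energy, between the separate, relaxed molecules of the two sides. The blind forecast of -30.0 kcal/mol for the reaction energy in electronic energy between the separate, relaxed molecules of the two sides at ωB97M-V/def2-TZVP//B3LYP-D3(BJ)/def2-SVP in the gas phase came out 9.2 kcal/mol too high. The path itself has a reaction energy of -33.3 kcal/mol at ωB97M-V/def2-TZVP//B3LYP-D3(BJ)/def2-SVP in the gas phase, in electronic energy, between the minima at the two ends of the path. The same path also has a reaction energy of -27.6 kcal/mol at B3LYP-D3(BJ)/def2-SVP in the gas phase, in electronic energy, between the minima at the two ends of the path.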